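`CC(C)/[CH:8]=[S+:2]/[O-:4].Fc1ccccc1[C:3]#[CH:6]>>CC(C)[C@H:8]1[S:2][O:4][CH:6]=[C:3]1c1ccccc1F`

`CC(C)/[CH:8]=[S+:2]/[O-:4].CC(C)(C)[C:3]#[CH:6]>>CC(C)[C@H:8]1[S:2][O:4][CH:6]=[C:3]1C(C)(C)C`

As drawn, from left to right, either reaction is a 1,3-dipolar cycloaddition of a sulfine (a thiocarbonyl oxide) to an alkyne.

One change separates the two drawings: the group on C3 of the alkyne. In the 2-fluorophenyl member, C3 carries a benzene ring, bonded through a ring carbon whose neighbour in the ring bears the fluorine. In the tert-butyl member, C3 carries a quaternary carbon with three methyl groups.

The sulfine is the same molecule in both reactions. C8 holds one hydrogen and an isopropyl group and is double-bonded to S2. S2 has the positive formal charge and is bonded to O4, which has the negative one. In both alkynes C3-C6 is the triple bond, and C6 is the terminal carbon with its hydrogen.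

Two bonds form, C8-C3 and O4-C6, joining the two ends of the sulfine to the two ends of the alkyne. C8-S2 drops to a single bond, and C3-C6 ends up as a double bond. No bond breaks outright as drawn: S2 stays joined to O4, and the formal charges are gone.

The varied group sits directly on a reacting atom. C3 is one end of the new bond to C8.

Each product is a neutral five-membered ring running C8, S2, O4, C6, C3 and back to C8. C8 is a stereocentre bearing the isopropyl group, and C3 keeps the varied group.

The energies at both levels rest on the geometries optimised at B3LYP-D3(BJ)/def2-SVP; a gap is called only where it is larger than 1.0 kcal/mol; all barriers here are electronic energies in the gas phase; the zero of both barriers is the separated molecules.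

For the 2-fluorophenyl member the barrier at M06-2X/def2-TZVP is 21.1 kcal/mol, for the tert-butyl member it is 26.4 kcal/mol: the two lie 5.3 kcal/mol apart, and the 2-fluorophenyl member has the lower barrier.

At ωB97M-V/def2-TZVP, the 2-fluorophenyl member has a barrier of 20.7 kcal/mol and the tert-butyl member one of 25.9 kcal/mol; the gap is 5.2 kcal/mol, and the lower barrier is the 2-fluorophenyl member's.

The barriers move by -0.4 kcal/mol for the 2-fluorophenyl member and by -0.5 kcal/mol for the tert-butyl member between M06-2X/def2-TZVP and ωB97M-V/def2-TZVP; the gap between the two, counted as the tert-butyl member's barrier less the 2-fluorophenyl member's, changes from +5.3 kcal/mol to +5.2 kcal/mol, by 0.1 kcal/mol.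

Taking the counted pairs of the class together, 566 pairs of 461 reactions, by size, the median move is 0.6 kcal/mol for a barrier and 0.2 kcal/mol for a gap, and eight gaps of ten move by 0.5 kcal/mol or less; the order that is called at M06-2X/def2-TZVP, in 259 pairs, stands at ωB97M-V/def2-TZVP in 251, is turned round in none and is too close to call in 8; this pair is among those counted.

Should a further pair of this class come up, the estimate of the gap at ωB97M-V/def2-TZVP is the gap at M06-2X/def2-TZVP, to within 0.5 kcal/mol in eight cases of ten; against a gap's 0.2 kcal/mol, a barrier's own median move is 0.6 kcal/mol: twice as much or more; the 0.5 kcal/mol comes from the spread of the gaps' moves and holds nothing of the error of either level.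

Worked on this pair: a move of 0.1 kcal/mol, within the 0.5 kcal/mol that eight of ten keep; and the order stands: the lower barrier is the 2-fluorophenyl member's at M06-2X/def2-TZVP and at ωB97M-V/def2-TZVP.

How often such an estimate holds was counted on some computed cases of the class; for further cases it may hold less often.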